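Begin with the drawing, and ask what it can tell before any number enters: `c1cc(ccc1)CC/[CH:3]=[CH:4]/C(N1CCCCC1)=O.[CH:2]1=[CH:8]C[CH:1]=[CH:7]1.c1(C(F)(F)F)cc(NC(=S)Nc2cc(cc(c2)C(F)(F)F)C(F)(F)F)cc(c1)C(F)(F)F>>c1cccc(CC[C@@H:3]2[C@@H:4](C(N3CCCCC3)=O)[C@@H:1]3C[C@H:8]2[CH:2]=[CH:7]3)c1.S=C(Nc1cc(cc(c1)C(F)(F)F)C(F)(F)F)Nc1cc(cc(c1)C(F)(F)F)C(F)(F)F`. In the substrate, C4 carries the carbonyl group of an amide whose nitrogen lies in a piperidine ring, and C3 carries a two-carbon chain ending in a phenyl ring. In the cyclopentadiene, C8 and C1 are the ring carbons bonded to the methylene carbon, and C2 and C7 sit between them. The diaryl thiourea stands unchanged on both sides of the arrow, with two trifluoromethyl groups on each aryl ring.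

What has to change? C3-C8 and C4-C1 form. C4-C3 drops to a single bond. C8-C2 and C7-C1 drop to single bonds, and C2-C7 becomes a double bond. The drawing shows a Diels-Alder reaction of an unsaturated carbonyl compound with a thiourea beside it.

What may be assumed from this drawing, and what must be checked? The forecaster was shown the drawings, the changing bonds, the method and the questions, but no number. The forecaster reasoned that the amide was a weak activating group for the alkene because nitrogen donation would compete with the carbonyl's pull. It expected the alkyl chain on C3 to make the dienophile poorer still. The forecaster thought that the thiourea would restore part of the activation at the carbonyl oxygen. It reasoned that attraction between the molecules would offset none of the climb. The forecaster reasoned that carbonyl polarisation would make C3 the more electrophilic end. It expected C3-C8 to be the shorter contact at the saddle point. It thought that the chain on C3 would temper that gap. The structures and energies were obtained with the neural network potential OrbMol v2. The potential stands in for ωB97M-V with def2-TZVPD. A small network trained on related steps at the potential's target DFT level corrected both geometries and energies.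

Do the two contacts differ at the saddle point? C3-C8 at the transition state, 2.07 Å, is shorter than C4-C1, 2.35 Å. The blind guess of 2.13 Å for C3-C8 at the transition state ended up 0.06 Å too long. As for the second contact, the guess of 2.40 Å for C4-C1 proved 0.05 Å too long.

How much bonding do these distances carry? GFN2-xTB supplied the Wiberg bond orders. The two new contacts carry a C3-C8 bond order of 0.41 at the transition state and a C4-C1 bond order of 0.25. The drawn double bond of the substrate shows a C4-C3 bond order of 1.44. The ring bonds of the cyclopentadiene show a C8-C2 bond order of 1.42, a C2-C7 bond order of 1.40 and a C7-C1 bond order of 1.50.

What do the contacts look like as finished bonds? The calculation yields C3-C8 measuring 1.56 Å at the product end and a C4-C1 distance of 1.57 Å at the path's product end.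

Now the energy: how high is the climb? Energies are gas-phase electronic energy, measured from the path's first minimum; at the start of the path the molecules form a single complex. The optimised structures give a barrier of 19.0 kcal/mol. The blind forecast of 19.0 kcal/mol for the barrier turned out right to the printed digit. A single arrangement and conformer of the partners was followed, and a lower one may exist.

Where does the step finish? The calculation reports a -25.8 kcal/mol reaction energy, from one end of the path to the other, the products staying together as one complex. Not drawn is a hydrogen bond at all three points, from a hydrogen on nitrogen of the diaryl thiourea to a carbonyl oxygen. A hydrogen bond that is not drawn joins another hydrogen on nitrogen of the diaryl thiourea to a carbonyl oxygen at all three points. The carbonyl group on the alkene lies under the diene (endo), and the other approach is not told here.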